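Both reactions start from the same furan, `CO[c:3]1[cH:5][cH:9]o[cH:6]1`, whose methoxy group stands on C3 and whose ring carbons C5, C9 and C6 each carry a hydrogen. The ring oxygen lies between C9 and C6, the two ring carbons that take up the aldehyde. C9 is joined to C5, and C6 is joined to C3, the carbon bearing the methoxy group. The aldehyde partner is `C[CH:1]=[O:8]` in the methyl member and `COC[CH:1]=[O:8]` in the methoxymethyl member. Two bonds form: C9-C1 to the carbonyl carbon and C6-O8 to the carbonyl oxygen. In the product C5-C3 rises to a double bond, while C9-C5, C3-C6 and C1-O8 each drop to a single bond. The one change sits on C1, an atom that gains a bond. It carries a methyl group in one member and a methoxymethyl group in the other, and in the latter an ether oxygen stands one saturated carbon away from C1.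

The forecaster reasoned that the methoxy group would make the furan electron-rich and that an electron-poor carbonyl would be its best partner. It thought a methyl group would be mildly donating and would make the aldehyde a slightly worse acceptor. The forecaster argued that the ether oxygen would pull electron density away from C1 and make the aldehyde a better partner. The forecaster concluded that the methoxymethyl member should have the lower barrier, and it expected the one saturated carbon in between to keep the gap in check.

Barriers are counted from the separated molecules; unless something else is named they are given in electronic energy, in the gas phase, at ωB97M-V/def2-TZVP//B3LYP-D3(BJ)/def2-SVP. On the direction of the effect, the blind forecast that the methoxymethyl member would have the lower barrier holds: the barrier in electronic energy above the separated molecules at ωB97M-V/def2-TZVP//B3LYP-D3(BJ)/def2-SVP in the gas phase for the methyl member, 26.1 kcal/mol, is higher than that for the methoxymethyl member, 21.2 kcal/mol. The blind forecast of 1.5 kcal/mol for the gap by which the methoxymethyl member would lie below the other, both barriers taken in electronic energy above the separated molecules at ωB97M-V/def2-TZVP//B3LYP-D3(BJ)/def2-SVP in the gas phase, came out 3.4 kcal/mol too small. In the calculation, the barrier in electronic energy above the separated molecules at ωB97M-V/def2-TZVP//B3LYP-D3(BJ)/def2-SVP in the gas phase of the methoxymethyl member lies 4.9 kcal/mol below that of the methyl member.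

What do the two transition states look like? Each is endo, and in each the reacting atoms form a ring of six atoms. The bond orders are of Wiberg's kind, in the IAO basis, at B3LYP-D3(BJ)/def2-SVP. The varied group stands on C1. The bonds to ask about are C9-C1 and then C6-O8, the other new bond. The two members are about the same in the C9-C1 distance, the C6-O8 distance, the share of its change in bond order that C9-C1 has made and the share of its change in bond order that C6-O8 has made, all at the transition state. At the transition state of the methyl member, C9-C1 is further along than C6-O8, and at the transition state of the methoxymethyl member, C6-O8 is less advanced than C9-C1. As for the place of the saddle point on the path, the transition state is central in both members.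

The step ends in the bridged products `COC1=C[C@H]2O[C@@H]1O[C@H]2C` and `COC[C@H]1O[C@@H]2O[C@H]1C=C2OC`. For that end of the step, the reaction energy in electronic energy between the separate, relaxed molecules of the two sides at ωB97M-V/def2-TZVP//B3LYP-D3(BJ)/def2-SVP in the gas phase for the methoxymethyl member, -6.4 kcal/mol, is lower than that for the methyl member, -3.2 kcal/mol. Turning back to the barriers, the barrier in electronic energy above the separated molecules at B3LYP-D3(BJ)/def2-SVP in the gas phase for the methoxymethyl member, 19.6 kcal/mol, is lower than that for the methyl member, 24.2 kcal/mol.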